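Let us put the step on the board, with the trifluoromethyl member in front: `FC(F)(F)[C:6]#[N+:3][CH-:10][C:8]1=[C:7]([CH3:9])CCC1>>FC(F)(F)/[CH:6]=[N:3]/[CH:10]=[C:8]1/CCC[C:7]1=[CH2:9]`. C6 carries the trifluoromethyl group and is triply bonded to N3, which bears a formal plus charge. C10 bears a formal minus charge and links N3 to the ring carbon C8. The ring in this drawing has five carbons. C7 is doubly bonded to C8 and holds the methyl carbon C9. Reading across the arrow, H9 leaves C9 and arrives on C6: H9-C9 breaks and H9-C6 forms. In the same step, C9-C7 and C8-C10 rise to double bonds, and C7-C8 drops to a single bond.

Now the partner, `CCC[C:6]#[N+:3][CH-:10][C:8]1=[C:7]([CH3:9])CCC1`. It has a propyl group on C6 in place of the trifluoromethyl group, and every other atom stays as drawn. The one change sits directly on an atom that gains a bond, the carbon that receives the hydrogen.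

We have four questions on the board. What does this change do to the barrier? How long are H9-C6 and H9-C9 at each transition state? What charge does C6 carry there? Where does each step end?

Our convention for energies comes first: unless the sentence names something else, read every energy as electronic energy at ωB97M-V/def2-TZVP on geometries from B3LYP-D3(BJ)/def2-SVP in the gas phase and every barrier as measured from the reactant at its lowest located minimum. Across the pair, from the propyl member to the trifluoromethyl member the barrier in electronic energy above the reactant at its lowest located minimum at ωB97M-V/def2-TZVP//B3LYP-D3(BJ)/def2-SVP in the gas phase goes up by 2.9 kcal/mol, from 17.0 kcal/mol to 19.9 kcal/mol.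

Now we look inside the two transition states, and charges are IAO charges and bond orders are Wiberg bond orders in the IAO basis, at B3LYP-D3(BJ)/def2-SVP. The group stands on C6. The bond to ask about now is H9-C6, with H9-C9 beside it. We take the propyl member: H9-C9 at the transition state of the propyl member, 1.33 Å, is shorter than H9-C6, 1.39 Å. We turn to the trifluoromethyl member: H9-C6 at the transition state of the trifluoromethyl member, 1.41 Å, is longer than H9-C9, 1.31 Å. As for progress, at the transition state of the propyl member, H9-C9 and H9-C6 are about equally far along, and at the transition state of the trifluoromethyl member, H9-C9 and H9-C6 are about equally far along. Set side by side, the two members are about the same in the H9-C6 distance, the H9-C9 distance, the charge on H9 and the charge on C9, all at the transition state. Along the path, the transition state is central in both members.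

Next we look at the carbon that bears the group. On C6 itself, the charge on C6 at the transition state of the propyl member, 0.01 e, is more positive than that at the transition state of the trifluoromethyl member, -0.06 e.

Where does each step end? Each member arrives at its drawn product, with the former H9 on C6 and a double bond from C6 to N3. For the whole step, the reaction energy in electronic energy between the reactant and the product, each at its lowest located minimum at ωB97M-V/def2-TZVP//B3LYP-D3(BJ)/def2-SVP in the gas phase for the trifluoromethyl member, -22.6 kcal/mol, is higher than that for the propyl member, -23.8 kcal/mol.

And the barrier at the level used for the geometries? The barrier in electronic energy above the reactant at its lowest located minimum at B3LYP-D3(BJ)/def2-SVP in the gas phase for the trifluoromethyl member, 15.5 kcal/mol, is higher than that for the propyl member, 14.1 kcal/mol.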